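Which bonds change in each of two computed reactions, and what does the barrier of each come to in five kinds of energy, from electronic energy to free energy?

The first reaction is `N[C-:13]1[N:10](N)[CH2:7][N:8]=[NH+:3]1>>N/[C:13](=[N:10]\N)[NH:3][N:8]=[CH2:7]`. In it C7-N10 breaks. That is the one bond lost, and no new bond appears. The second reaction is `[H]/[N:6]=[NH+:2]/[CH2-:11].O[CH:12]=[CH2:4]>>O[CH:12]1[NH:6][NH:2][CH2:11][CH2:4]1`. In it C11-C4 forms and C12-N6 forms. These are the two new bonds, and no bond is lost.

Now the molecules in turn. The reactant of the first reaction is `N[C-:13]1[N:10](N)[CH2:7][N:8]=[NH+:3]1`. It is a ring of five atoms: C13, N10, C7, N8 and N3. C13 bears an amino group and is drawn with a negative formal charge. N10 bears an amino group of its own. C7 is a methylene group between N10 and N8. N8 is drawn with a double bond to N3, and N3 carries one hydrogen and the positive formal charge. Once C7-N10 breaks, the ring is open, and the five atoms are left in a chain that runs from N10 over C13, N3 and N8 to C7. The product is `N/[C:13](=[N:10]\N)[NH:3][N:8]=[CH2:7]`. In it C13-N10 rises to a double bond, and C7-N8 rises to a double bond too. C7 ends as a terminal methylene group on N8. The nitrogen-nitrogen bond that was drawn double in the ring is drawn single in the chain. Both amino groups sit where they sat at the start, N3 keeps its hydrogen, and the product is drawn with no formal charge. One molecule goes in and one comes out, made of the same atoms.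

The second reaction has two reactants. One is `[H]/[N:6]=[NH+:2]/[CH2-:11]`, a chain of three heavy atoms, N6, N2 and C11. N6 carries one hydrogen and is drawn with a double bond to N2. N2 carries one hydrogen and the positive formal charge. C11 is a methylene end drawn with the negative formal charge. The other reactant is `O[CH:12]=[CH2:4]`, an alkene. Its carbon C12 bears a hydroxyl group and one hydrogen, and C4 is a methylene end. The two ends of the chain meet the two carbons of the alkene: C11-C4 forms and C12-N6 forms. In the same step C12-C4 drops to a single bond, and N6-N2 drops to a single bond. The product is `O[CH:12]1[NH:6][NH:2][CH2:11][CH2:4]1`. It is a saturated ring of five atoms, C12, N6, N2, C11 and C4, with the hydroxyl group still on C12, now next to N6, and with no formal charge drawn. At the saddle point the reacting atoms form a ring of five atoms.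

Where are the two alike, read off the drawings? Each has a ring of five atoms with two nitrogens side by side. Each starts with a positive formal charge on a nitrogen that carries a hydrogen and a negative formal charge on the carbon bonded to it, and each ends with no charge drawn. Where are they unlike? In one the ring is there at the start and gone at the end; in the other it is absent at the start and there at the end. One has two amino groups and no oxygen, the other a hydroxyl group. One product is drawn with two double bonds, the other with none. On the count of molecules and on hydrogen, the second reaction starts from two molecules, the first reaction from one; in neither is a hydrogen among the atoms whose bonds form or break.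

How high is each barrier, and from where is it counted? The first reaction's barriers are counted from the minimum at the reactant end of the path, the second's from the separated molecules; all stand at ωB97M-V/def2-TZVP on geometries from B3LYP-D3(BJ)/def2-SVP in the gas phase. The frequencies at B3LYP-D3(BJ)/def2-SVP give the zero-point and thermal terms; the temperature is 298.15 K. From electronic energy to free energy, the first reaction's barrier in kcal/mol reads 7.5, 6.8 (zero-point energy added), 6.8 (enthalpy), 6.6 (free energy, harmonic, 1 atm), 6.7 (free energy, low modes after Grimme, 1 M). The second reaction's barrier in kcal/mol: electronic energy 8.3; with zero-point energy 9.9; enthalpy 9.0; free energy (harmonic, 1 atm) 21.6; free energy (low modes after Grimme, 1 M) 19.8.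

What does the zero-point energy do to each? In the calculation, adding zero-point energy moves the first reaction's barrier by -0.7 kcal/mol and the second reaction's by +1.6 kcal/mol: the first reaction's step is the lower by 2.3 kcal/mol. Which step along each row of five stands out in size? By the computed numbers, the largest single step in size is zero-point energy in the first reaction, -0.7 kcal/mol, and the entropy term in the second, +12.6 kcal/mol. What happens between enthalpy and free energy? The frequencies answer that from enthalpy to free energy (harmonic, 1 atm) the second reaction's barrier shifts by +12.6 kcal/mol and the first reaction's by -0.2 kcal/mol; 12.8 kcal/mol lies between the two steps, and the higher one is the second reaction's. What does the change of standard state do? At 298.15 K a move of the standard state from 1 atm to 1 M takes 1.9 kcal/mol (RT ln 24.46) off a free-energy barrier where two molecules become one saddle point, as in the second reaction; where one species goes in, as in the first reaction, it changes nothing. How do the two barriers stand to each other at the two ends of the row? The calculation finds that in electronic energy the two barriers lie within 1.0 kcal/mol of each other; in free energy (low modes after Grimme, 1 M) the second reaction's is the higher by 13.1 kcal/mol. As in 100 of 100 pairs of this kind, the reaction from two molecules has the higher step from enthalpy to free energy. At the saddle point the two partners are one structure: what were free motions of two whole molecules are vibrations of one; that costs entropy, and so free energy at 298.15 K.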